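What happens in this rearrangement, `FC(F)(F)[C@@H:3]([C:1]#[CH:9])[O:2][CH:5]=[CH2:7]>>FC(F)(F)[CH:3]=[C:1]=[CH:9][CH2:7][CH:5]=[O:2]`, and how far does its barrier depend on its surroundings?

Start with the ring of atoms in which the bonds change: at the saddle point six reacting atoms form it, namely C3, O2, C5, C7, C9 and C1. Walk round the ring in that order and you meet every change of the step.

Look at the reactant as drawn. C3 carries a hydrogen and the trifluoromethyl group, and two arms leave it. One arm is the oxygen O2 bonded to the vinyl unit, C5 and C7, with C7 as its methylene end. The other arm is the alkyne, C1 and C9, with a hydrogen on the terminal carbon C9. The two arms end at C7 and C9, and these are the two carbons that join.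

Now read the product as drawn. C7-C9 forms, a new carbon-carbon bond. O2-C3 breaks, so the oxygen parts from the carbon that bore it. That makes one bond formed and one broken, and the other four bonds change order. C5-O2 rises to a double bond, so the oxygen end is now an aldehyde. C7-C5 drops to a single bond, so C7 is a methylene between C5 and C9. C3-C1 rises to a double bond. C1-C9 drops to a double bond from the triple bond of the reactant. C1 now stands between two double bonds: the alkyne has become an allene, with the trifluoromethyl group still on C3. No hydrogen changes its carbon.

That is the whole change as drawn, and the open question is its energy.

No structure was relaxed in a solvent: each number there rests on single points at the gas-phase geometries and is set against the gas phase; energies are electronic, at B3LYP-D3(BJ)/def2-SVP, the barrier counted from the minimum at the reactant end of the path; 0.5 kcal/mol or less counts as about the same.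

For this rearrangement the calculation gives a barrier of 25.4 kcal/mol in the gas phase.

Acetonitrile lowers the barrier by 0.4 kcal/mol in the conductor-like model and lowers it by 1.1 kcal/mol in SMD: the first counts as about the same as in the gas phase.

Toluene lowers the barrier by 0.2 kcal/mol in the conductor-like model and lowers it by 1.1 kcal/mol in SMD: the first counts as about the same as in the gas phase.

Acetonitrile and toluene leave the barrier about where the other does, 0.2 kcal/mol apart, both in the conductor-like model.

Charges are IAO charges.

The labelled atoms are C3, O2, C5, C7, C9 and C1 of the drawn structures, and at them C7-C9 forms, O2-C3 breaks, C5-O2 and C3-C1 rise to double bonds, C7-C5 drops to a single bond and C1-C9 drops to a double bond.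

Signs aside, the labelled atoms bear about as much charge at the transition state as at the reactant end of the path.

In every 100 steps computed alike whose labelled atoms bear about as much charge, signs aside, at the transition state, acetonitrile in the conductor-like model lowers the barrier in 51, raises it in 16 and leaves it about the same in 33: this step belongs to the 33 with about the same barrier; in SMD acetonitrile lowers this step's barrier.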